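`C[CH:2](/[CH:9]=[N:4]\[CH:7](O)O)[CH3:6]`

Six atoms make up the ring in which the bonds change: C6, H7, C7, N4, C9 and C2. The reaction as drawn is `C[CH:2](/[CH:9]=[N:4]\[CH:7](O)O)[CH3:6]>>C/[CH:2]=[CH:9]\[N:4]=[C:7](O)O.[CH4:6]`.

On the left stands `C[CH:2]([CH3:6])/[CH:9]=[N:4]\[CH:7](O)O`. C2 carries two methyl groups, and one of them is C6; C2 is also joined to C9. C9 is double-bonded to N4, N4 is singly bonded to C7, and C7 carries two hydroxyl groups and H7. Going round the ring, C6 and H7 are the one pair of neighbours with no bond between them.

On the right stand `C/[CH:2]=[CH:9]\[N:4]=[C:7](O)O` and `[CH4:6]`, which is methane. H7 has passed from C7 to C6, and C6 has left C2. Three bonds are made or lost outright: C6-H7 forms, C7-H7 breaks and C2-C6 breaks. The other three bonds of the ring change their order as drawn: C7-N4 rises to a double bond, C9-N4 drops to a single bond, and C2-C9 rises to a double bond. The chain that remains runs from the second methyl group through C2, C9 and N4 to C7, which keeps its two hydroxyl groups.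

What follows is electronic energy at B3LYP-D3(BJ)/def2-SVP in the gas phase wherever nothing else is named, with each barrier counted from the minimum at the reactant end of the path, and bond orders are Wiberg bond orders in the IAO basis. The path has a single stage.

H7 is the atom that travels, so C7 and C6 are the two carbons to keep in view. The bonds to watch are C6-H7, C7-H7 and C2-C6. How do these three stand at a point on the climb? At 51% of the stretch of the path in which the bonds change the electronic energy at B3LYP-D3(BJ)/def2-SVP in the gas phase is 74.8 kcal/mol above the minimum at the reactant end of the path, with C6-H7 at 1.61 Å (bond order 0.20), C7-H7 at 1.15 Å (0.71), C2-C6 at 2.29 Å (0.60).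

The saddle point of this path is the next thing to place. Where does the transition state lie? The transition state comes at 61% of the stretch of the path in which the bonds change.

How far have the bond changes come there? Judged by how far the bond changes have come at the transition state, 48% on average (under 40% early, over 60% late), the transition state is central; the per cent of the stretch says where it lies on the way, which is another measure.

How high does the transition state stand? The climb comes out as a 78.0 kcal/mol barrier in electronic energy above the minimum at the reactant end of the path at B3LYP-D3(BJ)/def2-SVP in the gas phase. Beside it stands an 87.5 kcal/mol barrier in electronic energy above the minimum at the reactant end of the path at ωB97M-V/def2-TZVP//B3LYP-D3(BJ)/def2-SVP in the gas phase.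

What has become of C6-H7, C7-H7 and C2-C6 on the product side of the transition state? At 77% of the stretch of the path in which the bonds change the electronic energy at B3LYP-D3(BJ)/def2-SVP in the gas phase is 65.7 kcal/mol above the minimum at the reactant end of the path, with C6-H7 at 1.16 Å (bond order 0.79), C7-H7 at 1.60 Å (0.17), C2-C6 at 2.38 Å (0.13). The point at 77% of that stretch is not the path's end: its energy stands 68.2 kcal/mol above the minimum at the product end of the path. The step carries a -2.5 kcal/mol reaction energy in electronic energy between the minima at the two ends of the path at B3LYP-D3(BJ)/def2-SVP in the gas phase.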